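`[H]/N=[C:1](/C)[CH2:8][C:5](C#N)=[O:4]`

A methyl group and an imine nitrogen carrying one hydrogen sit on C1, a cyano group and the carbonyl oxygen O4 sit on C5, and the methylene carbon C8 links these two carbons in the reactant of the step `[H]/N=[C:1](/C)[CH2:8][C:5](C#N)=[O:4]>>[H]/N=[C:1](/C)[O:4][C:5](C#N)=[CH2:8]`. A class means here the same pattern of bonds that form, break or change their order, between the same elements; its members are steps of two public data sets, computed anew. The reactant is an open chain with two functions: an imine at C1 and a ketone at C5, whose carbonyl carbon also holds the cyano group. C8 alone separates the two functions and bears two hydrogens. Four atoms carry all the bond changes of the step: C1, C8, C5 and O4. The methyl group, the cyano group and the imine nitrogen with its hydrogen stay on their carbons as drawn, and the carbon-nitrogen double bond at C1 stands on both sides of the arrow. At C1, one single bond is exchanged for another: C1-C8 breaks and C1-O4 forms. The unit made of C1, its methyl group and its imine nitrogen thereby passes from carbon to oxygen. At C5, the bond orders change: C5-O4 drops to a single bond and C5-C8 rises to a double bond. At the saddle point, C1, C8, C5 and O4 form a ring of four atoms. The product is again an open chain, and its new feature is an oxygen bridge: O4 now links C1 and C5, while C5 has become an alkene carbon bearing the cyano group, with C8 as its methylene end. Both barriers are electronic energies in the gas phase, counted from the minimum at the reactant end of the path, on geometries from B3LYP-D3(BJ)/def2-SVP. Between B3LYP/def2-SVP and B3LYP-D3(BJ)/def2-SVP this step's barrier moves by -0.7 kcal/mol: from 59.7 kcal/mol to 59.0 kcal/mol. For that change the class's median is +0.3 kcal/mol over 241 steps computed alike; eight of ten lie between -0.4 kcal/mol and +0.7 kcal/mol; this step lies under the lower end of that span. A small median move, +0.3 kcal/mol: what counts on a next step of this class computed alike is the allowance, 0.7 kcal/mol around the barrier at B3LYP/def2-SVP with the median added: it held in eight of ten or more of these steps. This step's own sum, 60.0 kcal/mol, misses its barrier at B3LYP-D3(BJ)/def2-SVP by 1.0 kcal/mol: more than the allowance; taken as it is, the barrier at B3LYP/def2-SVP misses that at B3LYP-D3(BJ)/def2-SVP by 0.7 kcal/mol; this step is itself among the 241 steps counted.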